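Seeing `Cl[C:2]([C@H:7](c1ccccc1)[CH2:1][CH:6]=[CH2:4])=[CH2:8]>>Cl/[C:2](=[CH:7]/c1ccccc1)[CH2:8][CH2:4][CH:6]=[CH2:1]`, the forecaster thought of one event running through a ring of six atoms.

The step drawn here, read from left to right, is a Cope rearrangement.

What has to be known about the structures? C7 carries the phenyl group and is joined to C1 and to C2. C2 carries the chlorine and a double bond to C8. C1 is joined to C6, and C6 carries a double bond to C4. Reading the two sides against each other, C4-C8 forms and C1-C7 breaks. C6-C1 and C7-C2 each rise to a double bond, while C4-C6 and C2-C8 each drop to a single bond. In the product the phenyl group stands on the new double bond at C7.

Two questions come from that drawing: how high is the climb, and what do the two changing bonds look like at the top? The forecaster assumed a chain without substituents as its reference for the barrier. It reasoned that the phenyl group at the breaking end should lower that reference. The new conjugation of the phenyl group in the product should lower it further, and the chlorine should take off a little more. The phenyl group was thought to stabilise the allylic character developing at C7. That group should loosen the transition state and should stretch C1-C7 in particular. The chlorine on C2 should tighten the forming contact a little. The forecaster concluded that C1-C7 would be the longer of the two bonds at the transition state. The forecaster judged that breaking and making would each be roughly midway, and that the transition state would be central.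

Now the calculation, beginning with the forming bond. The finished bond supplies a yardstick, with a C4-C8 distance of 1.54 Å at the product end of the path. The optimised structure then has a C4-C8 distance of 2.14 Å at the transition state. The forecast of 2.05 Å for C4-C8 turned out 0.09 Å too short, which counts as a hit.

What about the bond being cut? Its yardstick comes from the other side of the path, with a C1-C7 distance of 1.55 Å at the reactant end of the path. The saddle point of the calculation shows a C1-C7 distance of 2.10 Å at the transition state. The forecast of 2.25 Å for C1-C7 turned out 0.15 Å too long, which counts as a hit. Set side by side, C4-C8 at the transition state, 2.14 Å, is longer than C1-C7, 2.10 Å. The six reacting atoms form a ring there, in a chair.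

Energies need a convention before they mean anything: the setting, unless another is named: electronic energy, B3LYP-D3(BJ)/def2-TZVP//B3LYP-D3(BJ)/def2-SVP, the gas phase, with a barrier measured from the reactant at its lowest located minimum. Does the step pay for itself at all? Between its two ends the calculation places a -3.9 kcal/mol reaction energy in electronic energy between the reactant and the product, each at its lowest located minimum at B3LYP-D3(BJ)/def2-TZVP//B3LYP-D3(BJ)/def2-SVP in the gas phase.

Could the surrounding medium disturb the height of the climb? At B3LYP-D3(BJ)/def2-SVP, in electronic energy, a conductor-like polarizable continuum model of acetonitrile in place of the gas phase moves the barrier, counted from the reactant at its lowest located minimum, by 0.6 kcal/mol: the two values count as about the same. How much, then, hangs on the choice of method, and how high is the barrier? On the geometries optimised at B3LYP-D3(BJ)/def2-SVP, the saddle point's and those of the minima on both sides, the barrier in electronic energy above the reactant at its lowest located minimum in the gas phase comes to 30.8 kcal/mol at B3LYP-D3(BJ)/def2-SVP, 29.2 kcal/mol at B3LYP-D3(BJ)/6-31G(d), 33.7 kcal/mol at M06-2X/6-31G(d), 31.6 kcal/mol at PBE0-D3(BJ)/def2-TZVP and 30.5 kcal/mol at B3LYP-D3(BJ)/def2-TZVP. The blind forecast of 27.0 kcal/mol for the barrier in electronic energy above the reactant at its lowest located minimum at B3LYP-D3(BJ)/def2-TZVP//B3LYP-D3(BJ)/def2-SVP in the gas phase turned out 3.5 kcal/mol too low.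

That leaves the look of the transition state, and for it a scale is needed: by bond order is meant the Wiberg bond order in the IAO basis, by charge the IAO charge, at B3LYP-D3(BJ)/def2-SVP. The two bonds that form and break stand at a bond order of 0.42 for C4-C8 at the transition state and a bond order of 0.46 for C1-C7. The pair headed for double bonds show a bond order of 1.42 for C6-C1 and a bond order of 1.34 for C7-C2. The pair headed for single bonds show a bond order of 1.48 for C4-C6 and a bond order of 1.47 for C2-C8.

Do the ends of the new bond carry a shift of charge? For C4 the calculation has -0.29 e on C4 at the reactant end of the path and -0.25 e on C4 at the transition state. For C8 it has -0.31 e on C8 at the reactant end of the path and -0.27 e on C8 at the transition state.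

What moves at the top of the climb? The saddle point has a single imaginary frequency of 482i cm-1. Of the stretching of the two forming and breaking bonds in the imaginary mode, C4-C8 makes up 50%. How far has each bond come? C4-C8 has made 43% of its change in bond order at the transition state, and C1-C7 has made 52% of its change in bond order. On average the two forming and breaking bonds stand at 48% of their change in bond order. Along the path the bonds change in one stage. The blind forecast that the transition state would be central holds: the saddle point is central.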